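`O=CCC[CH2:9][OH:7]`

The ring of four reacting atoms at the saddle point runs through H7, H9, C9 and O7, and closes from O7 back to H7, in the step `O=CCC[CH2:9][OH:7]>>[H][H].O=CCC[CH:9]=[O:7]`. A hydrogen-hydrogen bond forms, a carbon-hydrogen bond breaks, a hydrogen-oxygen bond breaks and a carbon-oxygen single bond becomes a double bond: this pattern the step shares with the other members of its class, steps that start from one molecule, all from two public data sets, all recomputed at one level. Of a structure only the changing bonds, and which of them have an atom in common, decide on membership; 9 non-hydrogen atoms is the largest member's size.

The reactant `O=CCC[CH2:9][OH:7]` is one open chain of four carbon atoms, an aldehyde group at one end and a primary alcohol group at the other. Two methylene groups separate the aldehyde carbon from C9, the carbon of the alcohol end. C9 carries O7, H9, a second hydrogen and one of those methylene groups. O7 carries C9 and H7. The two reacting hydrogens therefore stand on neighbouring heavy atoms, one on carbon and one on oxygen, and both belong to the one molecule. No second molecule enters on the left of the equation, and no atom on either side bears a formal charge.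

Two bonds break, C9-H9 and O7-H7, and one forms, H7-H9. O7-C9 rises to a double bond. New in the dialdehyde `O=CCC[CH:9]=[O:7]` is its second aldehyde group: C9 now bears a single hydrogen and a doubly bonded O7, and O7 bears no hydrogen. The other product, the dihydrogen molecule `[H][H]`, consists of H7 and H9 alone.

In this class one molecule passes through the saddle point; its barriers here are measured from the minimum at the reactant end of the path, at B3LYP-D3(BJ)/def2-SVP, on that level's own geometries and harmonic frequencies, the gas ideal at 1 atm, 298.15 K. The Gibbs free energy of activation is the electronic barrier plus the changes in zero-point energy and thermal enthalpy, plus the entropy term, which is minus the temperature times the change in entropy. A correction of -5.8 kcal/mol leads from this step's barrier of 88.7 kcal/mol in electronic energy to 82.9 kcal/mol in free energy. The class is counted over 102 steps: their median correction is -5.9 kcal/mol, and four in five of them fall between -6.9 kcal/mol and -5.4 kcal/mol; the step told here lies inside that range. For a further step of the class: its electronic barrier less 5.9 kcal/mol, margin 1.0 kcal/mol: enough in at least four of five counted steps. What the median correction gives here, 82.8 kcal/mol, misses the computed 82.9 kcal/mol by 0.1 kcal/mol: inside the margin.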